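`Clc1ccc([CH:6]=[N+:3]=[N-:9])cc1.FC(F)(F)[C:4]#[CH:7]`

The forecaster reasoned that the diazo carbon C6 would be the nucleophilic end of the dipole and that the terminal nitrogen N9 would be its electrophilic end. The step drawn here, read from left to right, is a 1,3-dipolar cycloaddition of a diazo compound to an alkyne. Partner A is `[N-:9]=[N+:3]=[CH:6]c1ccc(Cl)cc1`, which bears N3, C6 and N9, and partner B is `[CH:7]#[C:4]C(F)(F)F`, which bears C4 and C7. As drawn, C6 carries the aryl ring with its chlorine and one hydrogen, C4 carries the trifluoromethyl group, and C7 carries the terminal hydrogen. The bonds C6-C4 and N9-C7 form, C6-N3 drops to a single bond, and the triple bond between C4 and C7 drops to a double bond. The five atoms C6, N3, N9, C7 and C4 close into one ring.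

The forecaster reasoned that the trifluoromethyl group would lower the unoccupied orbital of the alkyne, and it expected donation from C6 into C4 to be the main interaction. It judged the terminal nitrogen to be a poorer bond former at this stage. It expected the C6-C4 distance at the transition state to be the shorter of the two forming distances, with the N9-C7 distance the longer. The aryl group on C6 should stabilise the dipole and make it less reactive, while the trifluoromethyl group on the alkyne should accelerate the addition. The forecaster judged that these two influences would set the barrier, and it named a figure for it. The forecaster reasoned that a step forming two sigma bonds and a ring would be strongly exothermic, so it expected an early transition state with both forming bonds still long against their final lengths.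

The calculation can now speak to each of these points, beginning with the geometry. The optimised saddle point carries a single imaginary frequency of 404i cm-1. Along the reaction coordinate, the path runs in one stage. The optimised structure has C6-C4 measuring 2.27 Å at the transition state. The forecast of 2.20 Å for C6-C4 came out 0.07 Å too short, which counts as a hit. The second forming bond appears as N9-C7 measuring 2.29 Å. The forecast of 2.45 Å for N9-C7 came out 0.16 Å too long. For scale, the same two bonds stand as C6-C4 measuring 1.50 Å at the product end of the path and N9-C7 measuring 1.43 Å.

Lengths alone leave open how much bonding has developed. Bond orders are Wiberg bond orders in the IAO basis and charges are IAO charges, at B3LYP-D3(BJ)/def2-SVP. The two forming bonds appear as C6-C4 with a bond order of 0.27 at the transition state and N9-C7 with a bond order of 0.27. The other three bonds of the ring appear as C6-N3 with a bond order of 1.28, C4-C7 with a bond order of 2.55 and N9-N3 with a bond order of 2.30. Measured against the whole change, C6-C4 stands at 27% of its change in bond order, and N9-C7 stands at 24% of its change in bond order. On average the two forming bonds stand at 26% of their change in bond order. The blind forecast that the transition state would be early holds: this is an early transition state.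

The frontier orbitals and the charges give a view of the electronic side. Among the orbital pairings, the gap from the HOMO of partner A to the LUMO of partner B at B3LYP-D3(BJ)/def2-SVP, 5.4 eV, is smaller than the gap from the HOMO of partner B to the LUMO of partner A at B3LYP-D3(BJ)/def2-SVP, 7.0 eV. Across the saddle point, partner A has given up 0.16 e of charge at the transition state, and partner B has taken up 0.16 e of charge at the transition state.

The energies remain. Barriers are counted from the separated molecules; unless something else is named they are given in electronic energy, in the gas phase, at ωB97M-V/def2-TZVP//B3LYP-D3(BJ)/def2-SVP. For the step as a whole the calculation gives a reaction energy of -57.4 kcal/mol in electronic energy between the separate, relaxed molecules of the two sides at ωB97M-V/def2-TZVP//B3LYP-D3(BJ)/def2-SVP in the gas phase. The climb to the saddle point divides into distortion and interaction terms. Between the two partners, the electronic distortion energy of partner B at B3LYP-D3(BJ)/def2-SVP in the gas phase, 9.9 kcal/mol, is smaller than that of partner A, 15.4 kcal/mol. The 15.4 kcal/mol of electronic energy to distort partner A, the 9.9 kcal/mol of electronic energy to distort partner B and the electronic interaction energy of -18.8 kcal/mol between them add up to the barrier of 6.5 kcal/mol in electronic energy above the separated molecules at B3LYP-D3(BJ)/def2-SVP in the gas phase. The main figure of this discussion is a barrier in electronic energy above the separated molecules at ωB97M-V/def2-TZVP//B3LYP-D3(BJ)/def2-SVP in the gas phase that comes to 10.4 kcal/mol. The blind forecast of 14.0 kcal/mol for the barrier in electronic energy above the separated molecules at ωB97M-V/def2-TZVP//B3LYP-D3(BJ)/def2-SVP in the gas phase came out 3.6 kcal/mol too high.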